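`CN(C)C(=O)c1ccc[n:1]c1.C=C[CH2:9][Br:7]`

Notes to self on this alkylation, starting with what the drawing gives. The first molecule has a ring of six atoms, and one ring atom is a nitrogen. That nitrogen is N1. Both ring carbons next to N1 carry only hydrogen, and the dimethylamide group stands on a ring carbon one atom further round. The second molecule is short: C9 carries Br7 and is also joined to a vinyl group. The step as drawn is `CN(C)C(=O)c1ccc[n:1]c1.C=C[CH2:9][Br:7]>>C=C[CH2:9][n+:1]1cccc(C(=O)N(C)C)c1.[Br-:7]`. So N1-C9 forms and C9-Br7 breaks in the same step, which leaves a ring cation and a free bromide anion.

The step drawn here, read from left to right, is a Menshutkin-type alkylation of an azine at nitrogen by an alkyl halide.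

From these structures one would expect the vinyl group to ease the attack at C9, and bromide should be a good leaving group. The forecaster reasoned that the amide group should make the lone pair on N1 somewhat less available. That should nudge the barrier upward. The forecaster expected the reaction to run downhill, though not dramatically. It reasoned that the continuum should solvate the ions well. It assumed that ion pairing would be missing from the model, and it thought that the ring should tolerate the positive charge poorly.

Now for actual numbers. The level is ωB97M-V/def2-TZVP//B3LYP-D3(BJ)/ma-def2-SVP (with p functions on hydrogen) in a conductor-like polarizable continuum model of acetonitrile and the energies are given in electronic energy, unless something else is named; a barrier is counted from the separated molecules; the geometries were optimised in that medium too. Starting from the bare electronic energy, the calculation gives a 13.9 kcal/mol barrier in electronic energy above the separated molecules at ωB97M-V/def2-TZVP//B3LYP-D3(BJ)/ma-def2-SVP (with p functions on hydrogen) in a conductor-like polarizable continuum model of acetonitrile. On the height of the climb, the blind forecast of 21.0 kcal/mol for the barrier in electronic energy above the separated molecules at ωB97M-V/def2-TZVP//B3LYP-D3(BJ)/ma-def2-SVP (with p functions on hydrogen) in a conductor-like polarizable continuum model of acetonitrile came out 7.1 kcal/mol too high.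

Next, one kind of energy at a time, same saddle point throughout. Zero-point energy comes in with a 14.2 kcal/mol barrier in electronic energy with zero-point energy above the separated molecules at ωB97M-V/def2-TZVP//B3LYP-D3(BJ)/ma-def2-SVP (with p functions on hydrogen) in a conductor-like polarizable continuum model of acetonitrile. Enthalpy brings a 14.6 kcal/mol barrier in enthalpy above the separated molecules at ωB97M-V/def2-TZVP//B3LYP-D3(BJ)/ma-def2-SVP (with p functions on hydrogen) in a conductor-like polarizable continuum model of acetonitrile. The harmonic free energy comes out as a 24.6 kcal/mol barrier in free energy (harmonic, 1 atm) above the separated molecules at ωB97M-V/def2-TZVP//B3LYP-D3(BJ)/ma-def2-SVP (with p functions on hydrogen) in a conductor-like polarizable continuum model of acetonitrile. Changing the standard state yields a 22.7 kcal/mol barrier in free energy (harmonic, 1 M) above the separated molecules at ωB97M-V/def2-TZVP//B3LYP-D3(BJ)/ma-def2-SVP (with p functions on hydrogen) in a conductor-like polarizable continuum model of acetonitrile.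

Reminder on the low-mode treatment after Grimme: each vibration's entropy lies between that of a harmonic oscillator and that of a free rotor, the softer the vibration the closer to the rotor, while zero-point energy and enthalpy stay harmonic. With that treatment the step has a 26.6 kcal/mol barrier in free energy (low modes after Grimme, 1 atm) above the separated molecules at ωB97M-V/def2-TZVP//B3LYP-D3(BJ)/ma-def2-SVP (with p functions on hydrogen) in a conductor-like polarizable continuum model of acetonitrile. Its other standard state gives a 24.7 kcal/mol barrier in free energy (low modes after Grimme, 1 M) above the separated molecules at ωB97M-V/def2-TZVP//B3LYP-D3(BJ)/ma-def2-SVP (with p functions on hydrogen) in a conductor-like polarizable continuum model of acetonitrile.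

Then the same geometries, other levels of theory. The barrier in electronic energy above the separated molecules in a conductor-like polarizable continuum model of acetonitrile, always with the saddle point and the minima on both sides as optimised at B3LYP-D3(BJ)/ma-def2-SVP (with p functions on hydrogen), comes to 6.7 kcal/mol at B3LYP-D3(BJ)/ma-def2-SVP (with p functions on hydrogen), 7.9 kcal/mol at B3LYP-D3(BJ)/def2-TZVP, 14.7 kcal/mol at M06-2X/def2-TZVP and 13.9 kcal/mol at ωB97M-V/def2-TZVP.

The continuum comes last. Going from the gas phase to a conductor-like polarizable continuum model of dichloromethane at B3LYP-D3(BJ)/ma-def2-SVP (with p functions on hydrogen), both on the geometries optimised in a conductor-like polarizable continuum model of acetonitrile, in electronic energy, lowers the barrier, counted from the separated molecules, by 6.1 kcal/mol. Next, going from the gas phase to a conductor-like polarizable continuum model of acetonitrile at B3LYP-D3(BJ)/ma-def2-SVP (with p functions on hydrogen), both on the geometries optimised in a conductor-like polarizable continuum model of acetonitrile, in electronic energy, lowers the barrier, counted from the separated molecules, by 7.0 kcal/mol. Finally, going from the gas phase to a conductor-like polarizable continuum model of water at B3LYP-D3(BJ)/ma-def2-SVP (with p functions on hydrogen), both on the geometries optimised in a conductor-like polarizable continuum model of acetonitrile, in electronic energy, lowers the barrier, counted from the separated molecules, by 7.2 kcal/mol.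

Where does the step lead? The path closes with a reaction energy of -20.0 kcal/mol in electronic energy between the minima at the two ends of the path at B3LYP-D3(BJ)/ma-def2-SVP (with p functions on hydrogen) in a conductor-like polarizable continuum model of acetonitrile. Its end points also have a reaction energy of -16.6 kcal/mol in electronic energy between the minima at the two ends of the path at ωB97M-V/def2-TZVP//B3LYP-D3(BJ)/ma-def2-SVP (with p functions on hydrogen) in a conductor-like polarizable continuum model of acetonitrile. The separate species come to a reaction energy of -15.2 kcal/mol in electronic energy between the separate, relaxed molecules of the two sides at ωB97M-V/def2-TZVP//B3LYP-D3(BJ)/ma-def2-SVP (with p functions on hydrogen) in a conductor-like polarizable continuum model of acetonitrile. Regarding the overall energy change, the blind forecast of -8.0 kcal/mol for the reaction energy in electronic energy between the separate, relaxed molecules of the two sides at ωB97M-V/def2-TZVP//B3LYP-D3(BJ)/ma-def2-SVP (with p functions on hydrogen) in a conductor-like polarizable continuum model of acetonitrile came out 7.2 kcal/mol too high.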